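`CC(C)(C)O[C:3]1=[CH:5][CH:2]=[CH:9][CH2:1][S:4]1`

Both reactions share one ring, built from S4, C3, C5, C2, C9 and C1, with C1 as its methylene carbon, and both are written with the same labels on the reacting atoms: `CC(C)(C)O[C:3]1=[CH:5][CH:2]=[CH:9][CH2:1][S:4]1>>CC(C)(C)O[C:3](/[CH:5]=[CH:2]\[CH:9]=[CH2:1])=[S:4]` for the tert-butoxy member and `COC(=O)[C:3]1=[CH:5][CH:2]=[CH:9][CH2:1][S:4]1>>COC(=O)[C:3](/[CH:5]=[CH:2]\[CH:9]=[CH2:1])=[S:4]` for the methoxycarbonyl member. Reading each drawing from left to right, S4-C1 breaks and the ring opens to a chain. In the reactant the double bonds lie between C3 and C5 and between C2 and C9. In the product they lie between S4 and C3, between C5 and C2, and between C9 and C1, which leaves C1 as a methylene end.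

Only the group on C3 differs. In one member C3 carries a tert-butoxy group, attached through oxygen; in the other it carries a methoxycarbonyl group, attached through its carbonyl carbon. C3 is neither end of the breaking bond. It stands directly next to S4, one end of that bond, and it is itself an end of S4-C3, which rises to a double bond. How high is the barrier in each member? How far has the breaking bond come at each transition state? Where does each step end, and what charge sits on the two ends of the breaking bond?

For the energies, the level is ωB97M-V/def2-TZVP//B3LYP-D3(BJ)/def2-SVP in the gas phase, the energies are given in electronic energy and a barrier is counted from the reactant at its lowest located minimum, unless something else is named. With the group on C3 exchanged, from the methoxycarbonyl member to the tert-butoxy member the barrier in electronic energy above the reactant at its lowest located minimum at ωB97M-V/def2-TZVP//B3LYP-D3(BJ)/def2-SVP in the gas phase goes down by 8.4 kcal/mol, from 35.8 kcal/mol to 27.4 kcal/mol. At the level of the geometries, the barrier in electronic energy above the reactant at its lowest located minimum at B3LYP-D3(BJ)/def2-SVP in the gas phase for the methoxycarbonyl member, 28.5 kcal/mol, is higher than that for the tert-butoxy member, 19.7 kcal/mol.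

Now the two transition states, taken one bond at a time, and here the charges are IAO charges and the bond orders are of Wiberg's kind, in the IAO basis, at B3LYP-D3(BJ)/def2-SVP. The bond to ask about is S4-C1, the one bond that the drawings break. How far has it gone at the saddle point? The share of its change in bond order that S4-C1 has made at the transition state of the methoxycarbonyl member, 77%, is larger than that at the transition state of the tert-butoxy member, 63%. Along the path, the transition state is late in both members. Each step ends at its open chain, and the reaction energy in electronic energy between the reactant and the product, each at its lowest located minimum at ωB97M-V/def2-TZVP//B3LYP-D3(BJ)/def2-SVP in the gas phase for the methoxycarbonyl member, 25.3 kcal/mol, is higher than that for the tert-butoxy member, 7.5 kcal/mol.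

Next come the two ends of S4-C1 at the transition state. S4 is bonded to C3, the atom that carries the group. The charge on S4 at the transition state of the tert-butoxy member, -0.12 e, is more negative than that at the transition state of the methoxycarbonyl member, -0.01 e. C1, the methylene carbon of the ring, is the other end of the breaking bond. At this atom, the charge on C1 at the transition state of the methoxycarbonyl member, -0.21 e, and that at the transition state of the tert-butoxy member, -0.20 e, are about the same. Does the charge on S4 go along with the barrier in this pair?

In this pair the lower barrier in electronic energy above the reactant at its lowest located minimum at ωB97M-V/def2-TZVP//B3LYP-D3(BJ)/def2-SVP in the gas phase goes with the more negative charge on S4 at the transition state.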